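Two bonds have to be made in `[N-:2]=[N+:8]=[O:3].CC(C)(C)O[CH:5]=[C:9](C)C>>CC(C)(C)O[C@@H:5]1[O:3][N:8]=[N:2][C:9]1(C)C`: O3-C5 and N2-C9. The step drawn here, read from left to right, is a 1,3-dipolar cycloaddition of nitrous oxide to an alkene. Nitrous oxide, `[N-:2]=[N+:8]=[O:3]`, is a chain of three atoms, N2, N8 and O3, in which the central N8 carries a formal positive charge and the terminal N2 a formal negative charge. The alkene `C[C:9](C)=[CH:5]OC(C)(C)C` has its double bond between C5 and C9. C5 carries one hydrogen and an ether oxygen that links it to a tert-butyl group; C9 carries two methyl groups and no hydrogen. The product `CC(C)(C)O[C@@H:5]1[O:3][N:8]=[N:2][C:9]1(C)C` is one neutral molecule with a ring of five atoms, running C5, O3, N8, N2, C9 and back to C5. The new bond from O3 goes to the carbon with the ether oxygen, so C5 ends with two oxygen atoms on it. The new bond from N2 goes to the carbon with the two methyl groups. No link between atoms is gone outright: O3-N8 drops to a single bond, C5-C9 drops to a single bond, and both formal charges are gone. C5 carries four different groups in the product and is drawn with a defined configuration. All energies are electronic energies in the gas phase; one set of geometries, optimised at B3LYP-D3(BJ)/def2-SVP, serves both levels; a reaction energy is the difference between the separate, relaxed molecules of the two sides. This step's reaction energy is -15.8 kcal/mol at M06-2X/def2-TZVP and -18.6 kcal/mol at ωB97M-V/def2-TZVP; that is a shift of -2.8 kcal/mol. In this class, with 152 steps counted, shifts run from -3.0 kcal/mol to -1.8 kcal/mol in eight cases of ten, with a median of -2.5 kcal/mol; among those counted, this step lies inside that span. For a further step in this class, the estimate of the reaction energy at ωB97M-V/def2-TZVP is the value at M06-2X/def2-TZVP less 2.5 kcal/mol, with a margin of 0.7 kcal/mol, as far as that span reaches from the median; the margin tells how well the one level can stand in for the other in this class, not how accurate either is. This step by the rule: -15.8 kcal/mol less 2.5 kcal/mol comes to -18.3 kcal/mol, where ωB97M-V/def2-TZVP gives -18.6 kcal/mol; 0.3 kcal/mol apart, inside the margin.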